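Exam question: which bonds change in the step `C[C:1](=[S:3])[O:2][c:5]1cccc(-c2cc(F)cc(F)c2)c1>>C[C:1]([S:3][c:5]1cccc(-c2cc(F)cc(F)c2)c1)=[O:2]`, and what barrier does the step carry, for this case and for a further step of its class?

As drawn, from left to right, this step is a 1,3 shift of an aryl group from oxygen to sulfur in O-aryl thiono compounds.

C5-S3 has to be made and C5-O2 has to be broken. At the other reacting atoms, O2-C1 rises to a double bond and C1-S3 drops to a single bond. In the reactant, C1 is the thiocarbonyl carbon: it bears a methyl group, S3 through a double bond and O2 through a single bond. O2 links C1 to C5 and carries no hydrogen, and S3 is terminal, bonded to C1 alone. C5 is a carbon of a benzene ring, and its two ring neighbours each bear a hydrogen. Meta to C5, that ring carries a second benzene ring through a single bond. The second ring bears two fluorine atoms, both meta to the link between the rings, and a hydrogen on the carbon between them. The two sides of the drawing are isomers, with one neutral molecule on each side. In the product, S3 links C1 to C5, and O2 is the carbonyl oxygen of a thioester, bonded to C1 alone.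

Both barriers start from the reactant at its lowest located minimum; B3LYP-D3(BJ)/def2-SVP is the level of geometries, harmonic frequencies and energies alike; the gas is ideal, 1 atm, 298.15 K; in this class one molecule passes through the saddle point. From electronic to Gibbs free energy a barrier adds three changes: zero-point energy, thermal enthalpy, and entropy times minus the temperature. This step shows 41.8 kcal/mol as electronic barrier and 40.1 kcal/mol in free energy, hence a correction of -1.7 kcal/mol. Four in five of 253 counted steps of the class show a correction from -1.8 kcal/mol to -0.4 kcal/mol, median -1.1 kcal/mol; this step's correction lies inside that range. The electronic barrier of a further step, lowered by 1.1 kcal/mol, estimates the barrier in free energy; the margin, 0.7 kcal/mol, was enough for at least four in five counted steps. 41.8 kcal/mol less 1.1 kcal/mol leaves 40.7 kcal/mol; computed: 40.1 kcal/mol; the gap, 0.6 kcal/mol, lies inside the margin.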